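`C[C:8]1=[N:7][C:4](O)=[CH:1][CH2:9]1`

Five atoms carry every change in this step: C8, N7, C4, C1 and C9, which at the saddle point form a ring of five reacting atoms. In the reactant `C[C:8]1=[N:7][C:4](O)=[CH:1][CH2:9]1` C8 bears a methyl group and is drawn with a double bond to N7. N7 is joined by a single bond to C4, which bears the hydroxyl group and is drawn with a double bond to C1. C1 is joined to the methylene carbon C9, and C9 is joined to C8. The product `C[C-:8]=[N+:7]=[C:4](O)[CH:1]=[CH2:9]` is an open chain with a formal negative charge on C8 and a formal positive charge on N7. Reading one drawing against the other gives the list of changes. C9-C8 breaks. C9-C1 rises to a double bond, which turns C9 into a terminal methylene end. C4-C1 drops to a single bond. C4-N7 rises to a double bond, so N7 stands between two double bonds in the drawn product. No new bond is made between atoms that were apart, and a neutral ring is traded for a chain with separated formal charges.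

The saddle point and the minima on both sides were optimised at B3LYP-D3(BJ)/def2-SVP in the gas phase. How high is the climb to the saddle point, and how high does the open chain lie above the ring? How does each number move when another level is applied to the same set of structures? On the convention of the energies, what follows is electronic energy at B3LYP-D3(BJ)/def2-SVP in the gas phase wherever nothing else is named, with each barrier counted from the minimum at the reactant end of the path. For the ring opening the calculation gives a barrier of 57.7 kcal/mol in electronic energy above the minimum at the reactant end of the path at B3LYP-D3(BJ)/def2-SVP in the gas phase. For the open chain against the ring it gives a reaction energy of 49.2 kcal/mol in electronic energy between the minima at the two ends of the path at B3LYP-D3(BJ)/def2-SVP in the gas phase.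

The next level in line keeps the functional and the basis set and leaves out the dispersion term. There the calculation gives a barrier of 57.8 kcal/mol in electronic energy above the minimum at the reactant end of the path at B3LYP/def2-SVP//B3LYP-D3(BJ)/def2-SVP in the gas phase. Beside it stands a reaction energy of 48.2 kcal/mol in electronic energy between the minima at the two ends of the path at B3LYP/def2-SVP//B3LYP-D3(BJ)/def2-SVP in the gas phase. As for the term itself, at B3LYP-D3(BJ)/def2-SVP, in electronic energy, the D3(BJ) dispersion term moves the barrier, counted from the minimum at the reactant end of the path, by 0.1 kcal/mol, which counts as about the same.

The remaining level changes both the functional and the basis set. Here the calculation gives a barrier of 63.3 kcal/mol in electronic energy above the minimum at the reactant end of the path at M06-2X/def2-TZVP//B3LYP-D3(BJ)/def2-SVP in the gas phase. The open chain comes with a reaction energy of 54.3 kcal/mol in electronic energy between the minima at the two ends of the path at M06-2X/def2-TZVP//B3LYP-D3(BJ)/def2-SVP in the gas phase. Against the level of the geometry, going from B3LYP-D3(BJ)/def2-SVP to M06-2X/def2-TZVP//B3LYP-D3(BJ)/def2-SVP, in electronic energy in the gas phase, raises the barrier, counted from the minimum at the reactant end of the path, by 5.6 kcal/mol.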